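The aldehyde `C=C(C)C=O` carries a methyl group and a methylene end on the carbon next to its carbonyl group, and the second partner, `C1=CC1`, has a carbon-carbon double bond inside a three-membered ring whose third atom is a methylene carbon. With labels on the reacting atoms, the reaction as drawn is `C[C:1](=[CH2:2])[CH:9]=[O:4].C1[CH:6]=[CH:3]1>>C[C:1]1=[CH:9][O:4][C@@H:3]2C[C@@H:6]2[CH2:2]1`. C1 bears the methyl group and stands between C2, the methylene end, and C9, the aldehyde carbon; C9 bears one hydrogen and is double-bonded to O4. The four atoms C2, C1, C9 and O4 thus form a chain of two double bonds joined by one single bond. C3 and C6 are the two doubly bonded ring carbons of the second partner, each with one hydrogen and each bonded to the unlabelled methylene carbon of the ring. Read across the arrow, the ends of the chain meet the ends of that double bond: C2 meets C6, and O4 meets C3. Two bonds form, C2-C6 and O4-C3. In the same step C2-C1 drops to a single bond, C1-C9 rises to a double bond, C9-O4 drops to a single bond, and C6-C3 drops to a single bond. The product contains a six-membered ring made of C1, C9, O4, C3, C6 and C2, with the methyl group on C1. In that ring O4 stands between C9 and C3, and C2 is a methylene group between C1 and C6. The three-membered ring remains in the product, fused to the six-membered ring at C3 and C6. In the calculation the transition state is endo, with the reacting atoms in a ring of six atoms. No structure was relaxed in a solvent: each number there rests on single points at the gas-phase geometries and is set against the gas phase; energies are electronic, at B3LYP-D3(BJ)/def2-SVP, the barrier counted from the complex of the two partners; 0.5 kcal/mol or less counts as about the same. For this saddle point the calculation finds a barrier of 10.0 kcal/mol in the gas phase. In the conductor-like model acetonitrile raises the barrier by 0.3 kcal/mol and toluene raises it by 0.2 kcal/mol: both count as about the same as in the gas phase. In SMD acetonitrile raises the barrier by 0.5 kcal/mol and toluene raises it by 0.3 kcal/mol: both count as about the same as in the gas phase. Which of the two continuum models is used, the conductor-like one or SMD, moves the barrier by no more than 0.5 kcal/mol for either solvent. Charges are IAO charges. The labelled atoms as drawn are the five carbons C1, C2, C3, C6 and C9 and the oxygen O4: at them C2-C6 and O4-C3 form, C1-C9 rises to a double bond, and C2-C1, C9-O4 and C6-C3 each drop to a single bond. The labelled atoms bear about as much charge, whatever its sign, at the transition state as at the reactant end of the path. Take 100 steps computed alike whose labelled atoms bear about as much charge, signs aside, at the transition state: acetonitrile in the conductor-like model lowers the barrier in 48 of them, leaves it about the same in 35 and raises it in 17; this step is among the 35 with about the same barrier; in SMD acetonitrile leaves this step's barrier about the same.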